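`C[C:3]([CH:1]=[CH2:8])=[CH2:4].c1cncc(C[CH:6]=[O:9])c1`

A methyl group sits on C3, right beside the reacting methylene end C4, in the reaction `C[C:3]([CH:1]=[CH2:8])=[CH2:4].c1cncc(C[CH:6]=[O:9])c1>>C[C:3]1=[CH:1][CH2:8][O:9][C@@H:6](Cc2cccnc2)[CH2:4]1`. C1 carries a hydrogen and links C3 to the second methylene end, C8. The carbonyl carbon C6 bears a hydrogen and a methylene group that leads to the pyridine ring, and O9 is the carbonyl oxygen. C4-C6 and C8-O9 are the new bonds, and a six-membered ring closes through C3, C1, C8, O9, C6 and C4. C3-C1 rises to a double bond, while C4-C3, C1-C8 and C6-O9 each drop to a single bond. The step drawn here, read from left to right, is a hetero-Diels-Alder reaction of a diene with a heterodienophile.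

The forecaster reasoned that an aliphatic aldehyde with no Lewis acid and no strongly withdrawing group would be a weak dienophile. The forecaster concluded that the gas-phase barrier should stand clearly above that of an all-carbon addition to an activated alkene. The forecaster reasoned that a carbon-oxygen pi bond and a carbon-carbon pi bond would be traded for two new sigma bonds, one of them a strong carbon-oxygen single bond. The diene conjugation would be lost in the same trade, and the product was still expected to lie below the separated molecules.

Energies are given in electronic energy at ωB97M-V/def2-TZVP//B3LYP-D3(BJ)/def2-SVP in the gas phase and a barrier is counted from the separated molecules, unless something else is named. The calculation gives a barrier of 23.6 kcal/mol in electronic energy above the separated molecules at ωB97M-V/def2-TZVP//B3LYP-D3(BJ)/def2-SVP in the gas phase. The blind forecast of 28.0 kcal/mol for the barrier in electronic energy above the separated molecules at ωB97M-V/def2-TZVP//B3LYP-D3(BJ)/def2-SVP in the gas phase was 4.4 kcal/mol too high. With the zero-point term comes a barrier of 25.5 kcal/mol in electronic energy with zero-point energy above the separated molecules at ωB97M-V/def2-TZVP//B3LYP-D3(BJ)/def2-SVP in the gas phase. The next kind of energy brings a barrier of 24.7 kcal/mol in enthalpy above the separated molecules at ωB97M-V/def2-TZVP//B3LYP-D3(BJ)/def2-SVP in the gas phase. The step to free energy brings a barrier of 38.6 kcal/mol in free energy (harmonic, 1 atm) above the separated molecules at ωB97M-V/def2-TZVP//B3LYP-D3(BJ)/def2-SVP in the gas phase. A separate treatment of the low modes leads to a barrier of 39.5 kcal/mol in free energy (low modes after Grimme, 1 atm) above the separated molecules at ωB97M-V/def2-TZVP//B3LYP-D3(BJ)/def2-SVP in the gas phase. The standard state of a free energy for a dissolved species is a reference concentration on the molar scale, in place of the reference pressure used for a gas. On that scale the harmonic treatment comes to a barrier of 36.7 kcal/mol in free energy (harmonic, 1 M) above the separated molecules at ωB97M-V/def2-TZVP//B3LYP-D3(BJ)/def2-SVP in the gas phase. The low-mode treatment comes to a barrier of 37.6 kcal/mol in free energy (low modes after Grimme, 1 M) above the separated molecules at ωB97M-V/def2-TZVP//B3LYP-D3(BJ)/def2-SVP in the gas phase.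

A second starting point is the minimum at the reactant end of the path, where the two molecules form a complex. From this minimum the calculation finds a barrier of 27.5 kcal/mol in electronic energy above the complex of the two partners at ωB97M-V/def2-TZVP//B3LYP-D3(BJ)/def2-SVP in the gas phase. The free energy last named appears from this zero as a barrier of 30.4 kcal/mol in free energy (low modes after Grimme, 1 M) above the complex of the two partners at ωB97M-V/def2-TZVP//B3LYP-D3(BJ)/def2-SVP in the gas phase. Counted from the complex of the two partners the barrier in electronic energy at B3LYP-D3(BJ)/def2-SVP in the gas phase is 5.3 kcal/mol higher than counted from the separated molecules. The depth of the complex is no sharp number here: in a double-zeta basis close partners borrow each other's basis functions, and that lowers both the complex and the transition state by a few kcal/mol against the separated molecules.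

The step ends in the dihydropyran ring. The two sides show a reaction energy that comes to -29.6 kcal/mol in electronic energy between the separate, relaxed molecules of the two sides at ωB97M-V/def2-TZVP//B3LYP-D3(BJ)/def2-SVP in the gas phase. The path itself has a reaction energy that comes to -25.7 kcal/mol in electronic energy between the minima at the two ends of the path at ωB97M-V/def2-TZVP//B3LYP-D3(BJ)/def2-SVP in the gas phase. The same path also shows a reaction energy that comes to -24.4 kcal/mol in electronic energy between the minima at the two ends of the path at B3LYP-D3(BJ)/def2-SVP in the gas phase. The blind forecast of -21.0 kcal/mol for the reaction energy in electronic energy between the separate, relaxed molecules of the two sides at ωB97M-V/def2-TZVP//B3LYP-D3(BJ)/def2-SVP in the gas phase was 8.6 kcal/mol too high.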